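What could the forecaster see, and what not? It could see the drawn structures, the bonds that change, and the method to be used; it saw no energy, no length and no bond order. The reactant is `C[N:2]1[CH2:7][C@H:6]1[C:5]#[N:8]`, a three-membered ring of N2, C7 and C6, with a methyl group on N2 and a cyano group, C5 and N8, on C6. The product is `C[N:2]1[CH2:7][N:8]=[C:5]=[CH:6]1`, a five-membered ring in which C5 stands between two double bonds. To get from one to the other, C7-C6 breaks and C7-N8 forms. The methylene carbon C7 stays on N2 throughout and changes its other partner. The reacting atoms C7, C6, C5 and N8 make up a ring of four atoms at the transition state.

What did the forecaster make of that? The forecaster reasoned that opening the small ring would give some relief, and that the lone pair on N2 and the cyano group could steady what develops on the two carbons. It reasoned that the migrating carbon would have to travel a long arc with a poor orbital match. The forecaster judged that a five-membered ring with a cumulated unit in it should lie high in energy. From that it expected a transition state that would look like the product, with the old bond largely gone and the new one still long. It also expected both distances to stay compact because the N2 bridge should keep C7 close to both partners. From the orbital topology and the costly product the forecaster concluded that the barrier should be large.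

Which distances does one need to know? At the saddle point the calculation gives C7-N8 at 1.91 Å and C7-C6 at 1.96 Å at the transition state. For scale, the calculation has C7-C6 measuring 1.50 Å at the reactant end of the path, and it has C7-N8 measuring 1.43 Å at the product end of the path. Is this a true saddle point? It carries a single imaginary frequency of 424i cm-1.

How far has each bond changed there? A convention is needed to answer: the charges are IAO charges and the bond orders are of Wiberg's kind, in the IAO basis. The calculation then gives a C7-C6 bond order of 0.29 at the transition state and a C7-N8 bond order of 0.48. As progress, C7-C6 has made 70% of its change in bond order, while C7-N8 has made 42% of its change in bond order. On the whole path, along the path C7-N8 lags behind C7-C6, and the path has a single stage. What moves in the imaginary mode? There, of the stretching of the two forming and breaking bonds in the imaginary mode, C7-N8 makes up 82%.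

Does charge build up on the carbons? For C6 the calculation gives -0.07 e on C6 at the reactant end of the path and 0.11 e on C6 at the transition state. For C7 it gives -0.15 e on C7 at the reactant end of the path and -0.11 e on C7 at the transition state.

How high is the climb, and where does the path end? The convention for the energies comes in here: what follows is electronic energy at B3LYP-D3(BJ)/def2-SVP in the gas phase wherever nothing else is named, with each barrier counted from the minimum at the reactant end of the path. The calculation gives a barrier of 99.9 kcal/mol in electronic energy above the minimum at the reactant end of the path at B3LYP-D3(BJ)/def2-SVP in the gas phase. For the product end it gives a reaction energy of 44.2 kcal/mol in electronic energy between the minima at the two ends of the path at B3LYP-D3(BJ)/def2-SVP in the gas phase.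

Now the items one by one. On the forming bond: the blind forecast of 2.05 Å for C7-N8 at the transition state came out 0.14 Å too long, which counts as a hit. On the breaking bond: the forecast of 2.15 Å for C7-C6 came out 0.19 Å too long. On the place of the saddle point along the path: the blind forecast that the transition state would be late does not hold: the saddle point is central. On the energy: the blind forecast of 52.0 kcal/mol for the barrier in electronic energy above the minimum at the reactant end of the path at B3LYP-D3(BJ)/def2-SVP in the gas phase came out 47.9 kcal/mol too low.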